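`C[N:3](C)C.CCC[C@H:4](C)[Cl:2]`

The drawn structures show a tertiary amine and a secondary alkyl chloride. Three methyl groups sit on the nitrogen N3, which bears no hydrogen. The carbon C4 carries the chlorine Cl2, one hydrogen, a methyl group and a propyl chain. The step is `C[N:3](C)C.CCC[C@H:4](C)[Cl:2]>>CCC[C@@H:4](C)[N+:3](C)(C)C.[Cl-:2]`. The N3-C4 bond forms and the C4-Cl2 bond breaks, which leaves N3 with a formal positive charge and the chlorine as chloride. The step drawn here, read from left to right, is a Menshutkin reaction (an amine with an alkyl halide).

The forecaster reasoned that the two alkyl groups on C4 and the three methyl groups on N3 would raise the barrier relative to primary substrates. It reasoned that chloride would add to the barrier as a moderate leaving group. The forecaster thought that the neutral amine must build up charge on the way to the saddle point, and that the medium would compensate for this only in part. For the end of the step, the forecaster expected the continuum to stabilise the separated ions strongly. Chloride should be well stabilised as a small anion, while the ammonium cation should be stabilised less. It also expected the secondary centre to reduce the energy released relative to simple methyl cases. The forecaster concluded that the step should end downhill in electronic energy.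

The convention comes first: what follows is electronic energy at ωB97M-V/def2-TZVP on geometries from B3LYP-D3(BJ)/ma-def2-SVP (with p functions on hydrogen) in a conductor-like polarizable continuum model of acetonitrile wherever nothing else is named, with each barrier counted from the separated molecules; the geometries were optimised in that medium too. On that footing the step has a barrier of 16.6 kcal/mol in electronic energy above the separated molecules at ωB97M-V/def2-TZVP//B3LYP-D3(BJ)/ma-def2-SVP (with p functions on hydrogen) in a conductor-like polarizable continuum model of acetonitrile. The blind forecast of 28.0 kcal/mol for the barrier in electronic energy above the separated molecules at ωB97M-V/def2-TZVP//B3LYP-D3(BJ)/ma-def2-SVP (with p functions on hydrogen) in a conductor-like polarizable continuum model of acetonitrile came out 11.4 kcal/mol too high.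

The next term is zero-point energy, which gives a barrier of 17.1 kcal/mol in electronic energy with zero-point energy above the separated molecules at ωB97M-V/def2-TZVP//B3LYP-D3(BJ)/ma-def2-SVP (with p functions on hydrogen) in a conductor-like polarizable continuum model of acetonitrile. Enthalpy brings a barrier of 17.3 kcal/mol in enthalpy above the separated molecules at ωB97M-V/def2-TZVP//B3LYP-D3(BJ)/ma-def2-SVP (with p functions on hydrogen) in a conductor-like polarizable continuum model of acetonitrile. The harmonic free energy brings a barrier of 27.9 kcal/mol in free energy (harmonic, 1 atm) above the separated molecules at ωB97M-V/def2-TZVP//B3LYP-D3(BJ)/ma-def2-SVP (with p functions on hydrogen) in a conductor-like polarizable continuum model of acetonitrile. Going from electronic energy to free energy (harmonic, 1 atm) at B3LYP-D3(BJ)/ma-def2-SVP (with p functions on hydrogen) in a conductor-like polarizable continuum model of acetonitrile raises the barrier, counted from the separated molecules, by 11.3 kcal/mol. The treatment of low modes after Grimme gives each vibration an entropy between that of a harmonic oscillator and that of a free rotor, closer to the rotor the softer the vibration, while zero-point energy and enthalpy stay harmonic. Under that treatment the step shows a barrier of 28.8 kcal/mol in free energy (low modes after Grimme, 1 atm) above the separated molecules at ωB97M-V/def2-TZVP//B3LYP-D3(BJ)/ma-def2-SVP (with p functions on hydrogen) in a conductor-like polarizable continuum model of acetonitrile. With the molar standard state, the harmonic treatment gives a barrier of 26.0 kcal/mol in free energy (harmonic, 1 M) above the separated molecules at ωB97M-V/def2-TZVP//B3LYP-D3(BJ)/ma-def2-SVP (with p functions on hydrogen) in a conductor-like polarizable continuum model of acetonitrile. The same standard state with the Grimme treatment gives a barrier of 26.9 kcal/mol in free energy (low modes after Grimme, 1 M) above the separated molecules at ωB97M-V/def2-TZVP//B3LYP-D3(BJ)/ma-def2-SVP (with p functions on hydrogen) in a conductor-like polarizable continuum model of acetonitrile.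

All of these figures start from the separated molecules. The two partners also form a complex at the reactant end of the path, and from that minimum the step has a barrier of 20.1 kcal/mol in electronic energy above the complex of the two partners at ωB97M-V/def2-TZVP//B3LYP-D3(BJ)/ma-def2-SVP (with p functions on hydrogen) in a conductor-like polarizable continuum model of acetonitrile. In harmonic free energy the same complex gives a barrier of 22.5 kcal/mol in free energy (harmonic, 1 atm) above the complex of the two partners at ωB97M-V/def2-TZVP//B3LYP-D3(BJ)/ma-def2-SVP (with p functions on hydrogen) in a conductor-like polarizable continuum model of acetonitrile. How far apart do the two zeros lie? Counted from the complex of the two partners the barrier in electronic energy at B3LYP-D3(BJ)/ma-def2-SVP (with p functions on hydrogen) in a conductor-like polarizable continuum model of acetonitrile is 4.0 kcal/mol higher than counted from the separated molecules. One caution: in a basis of this size each partner borrows the other's basis functions once the two are close, which lowers the complex and the transition state by a few kcal/mol against the separated molecules (basis-set superposition).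

There remains the question of where the step leads. The calculation finds a -15.7 kcal/mol reaction energy in electronic energy between the separate, relaxed molecules of the two sides at ωB97M-V/def2-TZVP//B3LYP-D3(BJ)/ma-def2-SVP (with p functions on hydrogen) in a conductor-like polarizable continuum model of acetonitrile. The blind forecast of -4.0 kcal/mol for the reaction energy in electronic energy between the separate, relaxed molecules of the two sides at ωB97M-V/def2-TZVP//B3LYP-D3(BJ)/ma-def2-SVP (with p functions on hydrogen) in a conductor-like polarizable continuum model of acetonitrile came out 11.7 kcal/mol too high. The path has a -18.9 kcal/mol reaction energy in electronic energy between the minima at the two ends of the path at ωB97M-V/def2-TZVP//B3LYP-D3(BJ)/ma-def2-SVP (with p functions on hydrogen) in a conductor-like polarizable continuum model of acetonitrile. It also shows a -23.3 kcal/mol reaction energy in electronic energy between the minima at the two ends of the path at B3LYP-D3(BJ)/ma-def2-SVP (with p functions on hydrogen) in a conductor-like polarizable continuum model of acetonitrile.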